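Let us put the step on the board and look at it slowly: `Clc1ccc([N:8]=[N+:1]=[N-:9])cc1.CO/[CH:7]=[CH:5]/[N+](=O)[O-]>>CO[C@H:7]1[N:9]=[N:1][N:8](c2ccc(Cl)cc2)[C@@H:5]1[N+](=O)[O-]`. We start on the left with the azide. N8 carries the chlorophenyl ring, with the chlorine para to N8. N1 sits in the middle of the azide chain, and N9 is the bare terminal nitrogen. On the alkene, C7 carries the methoxy group and C5 carries the nitro group. Now the right-hand side. The nitrogen that bears the aryl ring is bonded to the carbon that bears the nitro group, and the terminal nitrogen is bonded to the carbon that bears the methoxy group. So two new bonds form, N8-C5 and N9-C7, and C5-C7 drops to a single bond, as does N8-N1. The product holds a five-membered ring of N8, N1, N9, C7 and C5.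

The step drawn here, read from left to right, is a 1,3-dipolar cycloaddition of an azide to an alkene.

At the saddle point the reacting atoms form a ring of five atoms. We take that saddle point and the minima on both sides as optimised at B3LYP-D3(BJ)/def2-SVP, and every other level here is a single point on those geometries. What do we want to know? How high is the saddle point, what separates the two sides in energy, and how far do these numbers differ from level to level?

Unless something else is named, barriers are counted from the separated molecules and given in electronic energy, in the gas phase, at B3LYP-D3(BJ)/def2-SVP. For the ring closure, the calculation gives a barrier of 17.4 kcal/mol in electronic energy above the separated molecules at B3LYP-D3(BJ)/def2-SVP in the gas phase. For the two ends of the step we write down a reaction energy that comes to -22.1 kcal/mol in electronic energy between the separate, relaxed molecules of the two sides at B3LYP-D3(BJ)/def2-SVP in the gas phase.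

Now we keep the basis set and change one thing only. At B3LYP-D3(BJ)/def2-SVP, in electronic energy, the D3(BJ) dispersion term lowers the barrier, counted from the separated molecules, by 7.2 kcal/mol. Next on the board goes a barrier of 24.6 kcal/mol in electronic energy above the separated molecules at B3LYP/def2-SVP//B3LYP-D3(BJ)/def2-SVP in the gas phase. Beside it stands a reaction energy that comes to -14.8 kcal/mol in electronic energy between the separate, relaxed molecules of the two sides at B3LYP/def2-SVP//B3LYP-D3(BJ)/def2-SVP in the gas phase.

Then we change functional and basis set at once. This single point carries a barrier of 20.5 kcal/mol in electronic energy above the separated molecules at PBE0-D3(BJ)/def2-TZVP//B3LYP-D3(BJ)/def2-SVP in the gas phase. For the two ends we note a reaction energy that comes to -24.2 kcal/mol in electronic energy between the separate, relaxed molecules of the two sides at PBE0-D3(BJ)/def2-TZVP//B3LYP-D3(BJ)/def2-SVP in the gas phase. From B3LYP-D3(BJ)/def2-SVP to PBE0-D3(BJ)/def2-TZVP//B3LYP-D3(BJ)/def2-SVP the barrier, counted from the separated molecules, rises by 3.1 kcal/mol; both barriers are in electronic energy in the gas phase.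

Two more functionals remain, both with that same basis set. The next entry on our list is a barrier of 23.2 kcal/mol in electronic energy above the separated molecules at ωB97M-V/def2-TZVP//B3LYP-D3(BJ)/def2-SVP in the gas phase, and next to it we write a reaction energy that comes to -26.7 kcal/mol in electronic energy between the separate, relaxed molecules of the two sides at ωB97M-V/def2-TZVP//B3LYP-D3(BJ)/def2-SVP in the gas phase. From B3LYP-D3(BJ)/def2-SVP to ωB97M-V/def2-TZVP//B3LYP-D3(BJ)/def2-SVP the barrier, counted from the separated molecules, rises by 5.8 kcal/mol; both barriers are in electronic energy in the gas phase.

The last single point on these geometries brings a barrier of 26.1 kcal/mol in electronic energy above the separated molecules at ωB97X-D/def2-TZVP//B3LYP-D3(BJ)/def2-SVP in the gas phase. Its partner on the board is a reaction energy that comes to -22.3 kcal/mol in electronic energy between the separate, relaxed molecules of the two sides at ωB97X-D/def2-TZVP//B3LYP-D3(BJ)/def2-SVP in the gas phase. From B3LYP-D3(BJ)/def2-SVP to ωB97X-D/def2-TZVP//B3LYP-D3(BJ)/def2-SVP the barrier, counted from the separated molecules, rises by 8.7 kcal/mol; both barriers are in electronic energy in the gas phase.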